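What sits at the reacting atoms? The reaction as drawn is `C[C:7](=[O:4])[N:6](c1ccccc1Cl)[SiH3:3]>>C/[C:7]([O:4][SiH3:3])=[N:6]\c1ccccc1Cl`. On the left, N6 carries three groups: the silyl group at Si3, an ortho-chlorophenyl ring, and the carbonyl carbon C7. The chlorine stands on the ring carbon next to the one bonded to N6. C7 bears a methyl group and is double-bonded to O4, and Si3 carries three hydrogens besides its bond to N6.

What class of step is this? The step drawn here, read from left to right, is a 1,3-shift of a silyl group from nitrogen to oxygen.

What is each molecule? The reactant is an acetamide with both the aryl ring and the silyl group on its nitrogen. The product is a silyl imidate: O4 now links C7 to Si3, and N6 has two neighbours, C7 and the ring carbon.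

Which bonds are new and which are gone? On the product side, Si3-O4 is new: that bond forms. Si3-N6 is gone: that bond breaks. Si3 passes from N6 to O4, the two ends of the chain N6, C7, O4.

What happens within that chain? N6-C7 rises to a double bond. C7-O4 drops to a single bond.

Reaction energies are differences between the reactant and the product, each at its lowest located minimum; only the level of the energy changes: the geometries are those of B3LYP-D3(BJ)/def2-SVP; all energies are electronic energies in the gas phase.

At M06-2X/def2-TZVP this step's reaction energy is -0.1 kcal/mol; at ωB97M-V/def2-TZVP it is 1.2 kcal/mol: the reaction energy shifts by +1.3 kcal/mol; the reaction energy's sign turns between the two levels.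

Within the class, over 198 counted steps, the median shift is +0.9 kcal/mol, with eight of ten between +0.5 kcal/mol and +1.4 kcal/mol; this step is among those counted and lies inside that span.

On a further step of the class, the reaction energy at ωB97M-V/def2-TZVP is estimated as the one at M06-2X/def2-TZVP plus 0.9 kcal/mol, give or take 0.5 kcal/mol, that span's farthest reach from its median; the margin tells how well the one level can stand in for the other in this class, not how accurate either is.

For this step the rule yields -0.1 kcal/mol plus 0.9 kcal/mol, that is 0.8 kcal/mol; the calculation at ωB97M-V/def2-TZVP has 1.2 kcal/mol, 0.4 kcal/mol away, inside the margin.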